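I begin with what is drawn. One reactant is `N[N:2]([NH2:3])[CH3:1]`. N2 carries the methyl carbon C1, an amino group, and N3, which bears H3. The other reactant is `CC[C:4]#[N:6]`. The nitrile carbon C4 carries an ethyl group and is triply bonded to N6.

Now the products, `CC/[C:4](=[N:6]/[H])[CH3:1]` and `[H]/[N:3]=[N:2]/N`. I list the changes. C4-C1 forms. N6-H3 forms. C1-N2 breaks. N3-H3 breaks. N2-N3 rises to a double bond. The triple bond of the nitrile is drawn as a double bond in the imine. The six reacting atoms make a ring of six at the transition state.

What would one expect with no numbers at hand? The forecaster reasoned that handing a saturated carbon from one heavy atom to another inside such a ring should be very costly. It thought the nitrile carbon a weak acceptor that would have to bend away from linearity. The forecaster judged that neither the ethyl group nor the amino group would help much. A very high barrier was therefore expected, governed by the methyl group. For the hydrogen, the forecaster pictured a position near the middle between N3 and N6, with N3 expected to keep the slightly tighter grip. It reasoned that the nitrile nitrogen would be a poor base until C4 had begun to bond to C1. The forecaster concluded that the loss in the breaking bond to H3 would be marginally greater than the gain in the forming one.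

The saddle point and the energies are the RGD1 data set's: electronic energies at B3LYP-D3/TZVP in the gas phase, each side as the set optimised it, each molecule on its own. The set assigned the saddle point to this reaction with a trained classifier and reports no path followed from it at a DFT level. Bond orders (Wiberg, IAO basis) and IAO charges are ours, at B3LYP-D3(BJ)/def2-SVP on the set's geometries.

I look at the ring. The optimised saddle point has C4-C1 at 2.31 Å and N6-H3 at 1.68 Å and C1-N2 at 2.41 Å and N3-H3 at 1.07 Å at the transition state. On the hydrogen's old bond: the forecast of 1.22 Å for N3-H3 is 0.15 Å longer than the calculated value and counts as a hit. For its new partner, the forecast of 1.38 Å for N6-H3 is 0.30 Å shorter than the calculated value.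

How far has each bond come? For the methyl group, C1-N2 stands at 67% of its change in bond order, and C4-C1 stands at 34% of its change in bond order. I commit to this: C1-N2 is further along than C4-C1 at the transition state. For the hydrogen, N3-H3 stands at 20% of its change in bond order at the transition state, and N6-H3 stands at 18% of its change in bond order. The blind forecast that N3-H3 would be further along than N6-H3 at the transition state stays open: the calculation does not settle it. Where does the saddle point stand overall? The transition state is early.

Now the height. The calculation finds a 62.3 kcal/mol barrier above the separate reactants. Set against that, the blind forecast of 80.0 kcal/mol for the barrier lies 17.7 kcal/mol over the calculated value. The two sides compare through a reaction energy that comes to -1.6 kcal/mol. The way back has a reverse barrier above the separate products that comes to 63.9 kcal/mol. A second calculation, at the more reliable ωB97M-V/def2-TZVP//B3LYP-D3(BJ)/def2-SVP and with each molecule at its lowest located minimum, gives this step a forward barrier of 73.3 kcal/mol and a reaction energy of -8.4 kcal/mol.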